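First, what sits where in `CCOC(=O)C[C@@H:8]([CH2:2]C)[O:7][C:9](SC)=[S:6]>>CCOC(=O)C/[CH:8]=[CH:2]\C.CS[C:9](=[O:7])[SH:6]`. C8 carries O7, a hydrogen, C2 and a methylene that leads on to the ethyl ester group. C2 is next door, with a methyl group and H2 on it. O7 links C8 to C9, and C9 has a double bond to S6 and also carries a methylthio group.

Reading across the arrow: H2-S6 forms, H2-C2 breaks and C8-O7 breaks. C2-C8 rises to a double bond, O7-C9 rises to a double bond, and C9-S6 drops to a single bond. At the transition state the reacting atoms form a ring of six atoms.

The step drawn here, read from left to right, is a Chugaev elimination.

How high is the climb, from the structures alone? The forecaster reasoned that a strong carbon-hydrogen bond and a carbon-oxygen bond would both have to break, and that the ring would constrain the geometry. It expected the secondary center at C8 and the soft sulfur acceptor to bring the barrier down somewhat. The products should lie above the reactant. The forecaster mistakenly thought the thiol form of the product would sit above its most stable form, though the thiol form is itself the more stable tautomer, and it thought the new sulfur-hydrogen bond would be weak.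

Convention first: unless something else is named, an energy here is an electronic energy at ωB97M-V/def2-TZVP on geometries from B3LYP-D3(BJ)/def2-SVP in the gas phase and a barrier is counted from the reactant at its lowest located minimum. For the climb itself, the calculation finds a 42.2 kcal/mol barrier at ωB97M-V/def2-TZVP//B3LYP-D3(BJ)/def2-SVP in the gas phase, in electronic energy, above the reactant at its lowest located minimum. The blind forecast of 34.0 kcal/mol for the barrier in electronic energy above the reactant at its lowest located minimum at ωB97M-V/def2-TZVP//B3LYP-D3(BJ)/def2-SVP in the gas phase was 8.2 kcal/mol too low.

Now up the ladder of energy kinds. Next comes a 37.6 kcal/mol barrier at ωB97M-V/def2-TZVP//B3LYP-D3(BJ)/def2-SVP in the gas phase, in electronic energy with zero-point energy, above the reactant at its lowest located minimum. The enthalpy of activation is the enthalpy of the saddle point minus that of the reactant, with zero-point and thermal motion included. On that rung the step has a 37.9 kcal/mol barrier at ωB97M-V/def2-TZVP//B3LYP-D3(BJ)/def2-SVP in the gas phase, in enthalpy, above the reactant at its lowest located minimum. Free energy enters with a 36.6 kcal/mol barrier at ωB97M-V/def2-TZVP//B3LYP-D3(BJ)/def2-SVP in the gas phase, in free energy (harmonic, 1 atm), above the reactant at its lowest located minimum. Treating the low modes differently brings a 37.0 kcal/mol barrier at ωB97M-V/def2-TZVP//B3LYP-D3(BJ)/def2-SVP in the gas phase, in free energy (low modes after Grimme, 1 atm), above the reactant at its lowest located minimum. The standard state supplies two more entries: a 36.6 kcal/mol barrier at ωB97M-V/def2-TZVP//B3LYP-D3(BJ)/def2-SVP in the gas phase, in free energy (harmonic, 1 M), above the reactant at its lowest located minimum and a 37.0 kcal/mol barrier at ωB97M-V/def2-TZVP//B3LYP-D3(BJ)/def2-SVP in the gas phase, in free energy (low modes after Grimme, 1 M), above the reactant at its lowest located minimum.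

Then where the step leads. The path ends on a 7.2 kcal/mol reaction energy at ωB97M-V/def2-TZVP//B3LYP-D3(BJ)/def2-SVP in the gas phase, in electronic energy, between the minima at the two ends of the path. The step also has a 7.1 kcal/mol reaction energy at B3LYP-D3(BJ)/def2-SVP in the gas phase, in electronic energy, between the minima at the two ends of the path. It closes with a 16.3 kcal/mol reaction energy at ωB97M-V/def2-TZVP//B3LYP-D3(BJ)/def2-SVP in the gas phase, in electronic energy, between the separate, relaxed molecules of the two sides. On the energy of the whole reaction, the blind forecast of 6.0 kcal/mol for the reaction energy in electronic energy between the separate, relaxed molecules of the two sides at ωB97M-V/def2-TZVP//B3LYP-D3(BJ)/def2-SVP in the gas phase was 10.3 kcal/mol too low.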